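`CCC[CH2:3][OH:5].C[C@@H](Cl)[CH:2]=[O:1]>>CCC[CH:3]=[O:5].C[C@@H](Cl)[CH2:2][OH:1]`

`CCC[CH2:3][OH:5].C[C@@H](Br)[CH:2]=[O:1]>>CCC[CH:3]=[O:5].C[C@@H](Br)[CH2:2][OH:1]`

Read from left to right, both reactions drawn here are of one class: each is an uncatalysed transfer of two hydrogens from an alcohol to a carbonyl group.

The alcohol stays the same in both reactions: butanol, `CCC[CH2:3][OH:5]`, a straight four-carbon chain with its hydroxyl group on the end carbon, C3. The chloro member pairs it with a chlorinated aldehyde, `C[C@@H](Cl)[CH:2]=[O:1]`, and the bromo member with a brominated aldehyde, `C[C@@H](Br)[CH:2]=[O:1]`. The bond changes are the same in both members. On the alcohol, H3-C3 breaks and O5-H5 breaks. On the aldehyde, H3-C2 forms at the carbonyl carbon and H5-O1 forms at the carbonyl oxygen. C3-O5 rises to a double bond, and C2-O1 drops to a single bond. Each aldehyde is a three-carbon chain, with C2 at one end, a methyl group at the other, and between them a carbon carrying a hydrogen and a halogen. That halogen is the one group changed: chlorine in the chloro member, bromine in the bromo member. It sits on the carbon next to C2, and that carbon keeps all of its bonds as drawn. Both members give butanal, `CCCC=O`. The second product is the chlorinated alcohol `C[C@@H](Cl)CO` in the chloro member and the brominated alcohol `C[C@@H](Br)CO` in the bromo member.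

Each structure is the one optimised at B3LYP-D3(BJ)/def2-SVP, whatever the level of its energy; the kind of energy and the medium stay the same throughout: electronic energy, in the gas phase; the zero of both barriers is the separated molecules; gaps of 1.0 kcal/mol or less are left uncalled. At B3LYP-D3(BJ)/def2-SVP the calculation gives 16.4 kcal/mol for the chloro member and 18.0 kcal/mol for the bromo member; the gap is 1.6 kcal/mol, and the lower barrier is the chloro member's. At B3LYP-D3(BJ)/def2-TZVP the barrier is 20.8 kcal/mol for the chloro member and 21.8 kcal/mol for the bromo member: the two lie 1.0 kcal/mol apart, too close to call. From B3LYP-D3(BJ)/def2-SVP to B3LYP-D3(BJ)/def2-TZVP the chloro member's barrier moves by +4.4 kcal/mol and the bromo member's by +3.8 kcal/mol: the gap (the bromo member's barrier less the chloro member's) goes from +1.6 kcal/mol to +1.0 kcal/mol and so moves by 0.6 kcal/mol. Across 250 counted pairs of 226 reactions in this class, by size, the median move is 5.5 kcal/mol for a barrier and 0.4 kcal/mol for a gap, and eight gaps of ten move by 0.8 kcal/mol or less; among the 136 pairs with a called gap at B3LYP-D3(BJ)/def2-SVP the order is the same at B3LYP-D3(BJ)/def2-TZVP for 104, the other way round for none and too close to call for 32; the count holds this pair too. If a further pair of this class is in question, the gap at B3LYP-D3(BJ)/def2-TZVP is estimated as the gap at B3LYP-D3(BJ)/def2-SVP, plus or minus 0.8 kcal/mol in eight cases of ten; a single barrier is another matter: its median move, 5.5 kcal/mol, is at least twice the gap's, 0.4 kcal/mol; the 0.8 kcal/mol comes from the spread of the gaps' moves and holds nothing of the error of either level. Worked on this pair: a move of 0.6 kcal/mol, within the 0.8 kcal/mol that eight of ten keep; the order of the two is called at B3LYP-D3(BJ)/def2-SVP and too close to call at B3LYP-D3(BJ)/def2-TZVP.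

How often such an estimate holds was counted on some computed cases of the class; for further cases it may hold less often.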